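`[Pd+:3](<-[P:5](C1CCCCC1)(C1CCCCC1)C1CCCCC1)(<-[OH:4][B-:6]([c:2]1ccc(F)cc1)(O)O)[c:1]1nnc(cc1[C@@H]1C(F)(C1)F)-c1c[nH]c(=O)[nH]c1=O`

I start with what stays the same on both sides. The pyridazine ring stays on Pd3 through C1. It keeps its cyclopropane ring with two fluorines, and it keeps its uracil ring. O4 stays on Pd3 as well, and B6 keeps all its oxygens. Now I look at the step itself: `[Pd+:3](<-[P:5](C1CCCCC1)(C1CCCCC1)C1CCCCC1)(<-[OH:4][B-:6]([c:2]1ccc(F)cc1)(O)O)[c:1]1nnc(cc1[C@@H]1C(F)(C1)F)-c1c[nH]c(=O)[nH]c1=O>>[Pd:3]([c:1]1c([C@@H]2C(F)(C2)F)cc(nn1)-c1c[nH]c(=O)[nH]c1=O)(<-[OH:4][B:6](O)O)([c:2]1ccc(cc1)F)<-[P:5](C1CCCCC1)(C1CCCCC1)C1CCCCC1`. The step is an aryl transfer from boron to palladium (a transmetalation). Pd3 carries tricyclohexylphosphine through P5. On B6 I read three oxygens and the fluorophenyl ring. O4 is one of those oxygens, and it gives both electrons to Pd3. At the start C2 is bound to B6 and already reaches the fourth site on Pd3. OrbMol v2 (a neural network potential) produced the structures and energies.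

The forecaster read Pd3 as a cationic centre held together by the electron-poor ring carbon C1, the phosphorus P5 and the hydroxyl oxygen O4, with C2 only loosely filling the place opposite P5. That contact already existed, so little reorganisation seemed necessary: the ring of Pd3, O4, B6 and C2 only had to tighten while boron moved from tetrahedral toward planar. The fluoroaryl group on the anionic boronate looked like a good nucleophile and the cationic metal like a good acceptor, which pointed the forecaster to a modest barrier. It was not taken as vanishing, since strain in the small ring and placing C2 opposite a strongly donating phosphine both had to be paid for. At the transition state the forecaster pictured C2 bridging, with its bond to B6 stretched part of the way and its distance to Pd3 already a little beyond the final bond. The product looked like a neutral diaryl palladium complex holding neutral boric acid through O4, with charge separation gone and a strong metal–carbon bond replacing a boron–carbon bond, so the forecaster called the step clearly downhill. The weak hold of O4 and the mutual strain of C2 opposite P5 were thought to limit that gain.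

Now the calculation. The potential was built to copy ωB97M-V/def2-TZVPD. The bond Pd3-C2 is completed, and C2-B6 is lost. I track the new bond first. Pd3-C2 is 2.33 Å in the starting form, 2.16 Å at the top of the barrier and 2.04 Å in the final form. The guess of 2.20 Å for the forming bond at the saddle point turned out 0.04 Å too long. How far has the old bond gone? C2-B6 passes from 1.65 Å in the starting form to 2.02 Å at the top of the barrier. For the breaking bond at the transition state the guess stood at 1.85 Å, 0.17 Å too short. What do the bonds that stay do? Pd3-C1 is 1.98 Å in the starting form, 1.98 Å at the top of the barrier and 1.97 Å in the final form. Pd3-O4 is 2.13 Å in the starting form and 2.16 Å at the top of the barrier. What happens at boron? The total of the angles between the oxygens at B6 goes from 329° in the starting form to 342° at the top of the barrier and to 360° in the final form. Where does everything stand round the metal? At the top of the barrier C2 stands opposite P5, and O4 opposite C1. The angle P5-Pd3-C2 moves from 171° at the top of the barrier to 173° in the final form. Now the energies. Gas-phase electronic energy is meant, counted from the starting form. I read off a barrier of 11.3 kcal/mol. The barrier comes from one initial conformer. The guess of 8.0 kcal/mol for the barrier lay 3.3 kcal/mol too low. The end lies 1.7 kcal/mol below the start. On the end minus the start the forecaster said -14.0 kcal/mol, which is 12.3 kcal/mol too low. The profile also holds a barrier of 13.0 kcal/mol for the way back. No further arrangement of the groups round palladium was computed.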